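What does the step `C[C@H:9]1[CH:7]=[C:1](C2CCC2)[CH2:3][C:8]1=[O:2]>>C/[CH:9]=[CH:7]\[C:1](C1CCC1)=[CH2:3].[C-:8]#[O+:2]` do to the ring, and how high is its barrier?

Two bonds break and none forms: C9-C8 and C3-C8 break, C9-C7 rises to a double bond, C1-C3 rises to a double bond, C7-C1 drops to a single bond, and C8-O2 rises to the triple bond drawn for carbon monoxide. All six changes can be read off the reactant `C[C@H:9]1[CH:7]=[C:1](C2CCC2)[CH2:3][C:8]1=[O:2]`, a ketone with a five-membered ring. The ring runs from C8 to C9, C7, C1 and C3 and back to C8. C8 carries the carbonyl oxygen O2. C9 is a stereocentre with a methyl group and one hydrogen. C7 bears one hydrogen and is double-bonded to C1, and C1 carries the cyclobutyl group. C3 is a methylene group between C1 and C8.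

Both bonds that break end at C8, so the carbonyl unit leaves the ring whole. C8 and O2 depart as carbon monoxide, `[C-:8]#[O+:2]`, drawn with a negative formal charge on C8 and a positive one on O2. What remains is an open chain of the four carbons C9, C7, C1 and C3, and each end of it is short of one bond. C9 takes a double bond to C7 and C3 takes a double bond to C1, which leaves C7-C1 as the single bond between them. No hydrogen moves: C9 and C7 keep one each, and C3 keeps two. The product is the diene `[CH2:3]=[C:1](/[CH:7]=[CH:9]\C)C1CCC1`. C3 is now a terminal methylene group on C1, the stereocentre at C9 is gone, and across C9-C7 the methyl group and C1 stand cis. The cyclobutyl group stays on C1, and none of its bonds changes. One molecule goes in and two come out.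

That leaves the barrier of this step.

Energies are electronic, at B3LYP-D3(BJ)/def2-SVP; the barrier is counted from the minimum at the reactant end of the path; each number in a solvent rests on single points at the gas-phase geometries and is set against the gas phase; 0.5 kcal/mol or less counts as about the same. For this step the calculation finds a barrier of 57.1 kcal/mol in the gas phase. In acetonitrile the conductor-like model raises the barrier by 2.1 kcal/mol and SMD raises it by 3.3 kcal/mol. In toluene the conductor-like model raises the barrier by 1.2 kcal/mol and SMD raises it by 2.5 kcal/mol. Acetonitrile leaves the barrier 0.9 kcal/mol above where toluene leaves it, both in the conductor-like model. The charges are IAO charges. The labelled atoms are the ring atoms C9, C7, C1, C3 and C8 and the carbonyl oxygen O2, and at them C9-C8, C3-C8, C9-C7, C1-C3, C8-O2 and C7-C1 change. The labelled atoms bear 0.40 e less charge, whatever its sign, at the transition state than at the reactant end of the path. Of every 100 steps computed alike whose labelled atoms bear over 0.10 e less charge, signs aside, at the transition state, acetonitrile in the conductor-like model lowers the barrier in 31, leaves it about the same in 36 and raises it in 33: this step is one of the 33 with the higher barrier; in SMD acetonitrile raises this step's barrier.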